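Let us put `C/[CH:1]=[C:8](\C)[CH:2]=O` on the board and read what is there. C1 carries a methyl group and the hydrogen H1, and it is double-bonded to C8. C8 carries a second methyl group and the aldehyde carbon C2, which has its own hydrogen and the oxygen. On the right of the arrow we write `C[C:1]#[C:8]C` and `O=[CH2:2]`, an alkyne with a methyl group at each end and a small aldehyde in which C2 now holds two hydrogens.

Now the bookkeeping. C2-H1 forms. C1-H1 breaks. C8-C2 breaks. C8-C1, drawn double on the left, is drawn triple on the right. H1, C1, C8 and C2 are the atoms involved, and at the transition state the reacting atoms form a ring of four atoms.

We write our questions in the corner of the board. How high is the barrier? Where on the path does the transition state lie? Does H1 leave C1 while it arrives at C2, or are these separate events? And where does the carbon-carbon cleavage come in relation to the hydrogen transfer?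

Two conventions, and then we walk. For the energies, barriers are counted from the minimum at the reactant end of the path; unless something else is named they are given in electronic energy, in the gas phase, at B3LYP-D3(BJ)/def2-SVP. For the bonding, the bond orders are of Wiberg's kind, in the IAO basis and the charges are IAO charges.

We start on the reactant side and look at how close H1 stands to C2 and at what the two bonds that must break are like: at 24% of the stretch of the path in which the bonds change the electronic energy at B3LYP-D3(BJ)/def2-SVP in the gas phase is 42.7 kcal/mol above the minimum at the reactant end of the path, with C2-H1 at 1.86 Å (bond order 0.05), C1-H1 at 1.12 Å (0.86), C8-C2 at 1.52 Å (0.94).

The next thing to look at is the hydrogen on its way between its two carbon partners. In the calculation, along the path C1-H1 and C2-H1 change together. To locate that, C1-H1 is half changed at 51% of the stretch of the path in which the bonds change, and C2-H1 is half changed at 53% of that stretch.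

What of the bond that holds the aldehyde carbon to the chain? Here along the path C8-C2 lags behind C1-H1, and C8-C2 is half changed at 67% of the stretch of the path in which the bonds change.

Where is the top of the path? We find that the transition state comes at 59% of that stretch, and judged by how far the bond changes have come, the transition state is late. Is there any resting place on the way? As computed, the path runs in one stage.

Now we go to the product end and look at the same three contacts again, with an eye on what still ties C2 to C8: at 97% of the stretch of the path in which the bonds change the electronic energy at B3LYP-D3(BJ)/def2-SVP in the gas phase is 65.0 kcal/mol above the minimum at the reactant end of the path, with C2-H1 at 1.12 Å (bond order 0.90), C1-H1 at 2.29 Å (0.00), C8-C2 at 2.13 Å (0.18).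

That leaves the height. The top of this path amounts to a 93.2 kcal/mol barrier in electronic energy above the minimum at the reactant end of the path at B3LYP-D3(BJ)/def2-SVP in the gas phase. A single-point energy on the same geometries yields a 93.1 kcal/mol barrier in electronic energy above the minimum at the reactant end of the path at ωB97M-V/def2-TZVP//B3LYP-D3(BJ)/def2-SVP in the gas phase.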